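The benzene ring, the five-membered ring with its two bonded nitrogens, and the pyridine ring attached to that ring appear unchanged on both sides of the step. The step itself reads as follows: `[Au+:2]<-1(<-[C:3](#[C:7]1C)c1cccc(c1[NH2:6])C1=[N:1]N[C@@H](c2ccccn2)C1)<-[P:4](c1ccccc1)(c1ccccc1)c1ccccc1>>[Au:2](<-[P:4](c1ccccc1)(c1ccccc1)c1ccccc1)[C:3]1c2c(c(C3=[N:1]N[C@H](C3)c3ccccn3)ccc2)[NH2+:6][C:7]=1C`.

What happens here is the attack of an ortho heteroatom on an aryl alkyne bound to gold. Here the alkyne is C3-C7: C3 sits on the benzene ring, C7 carries a methyl group, and N6 sits on the neighbouring ring carbon, with H6 among its hydrogens. Structures and energies rest on OrbMol v2 (a neural network potential). The next ring carbon along from N6 carries the five-membered ring, through the ring carbon bonded to N1. This is a single step of the cycle, from a complex taken as formed.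

At the start Au2 bears triphenylphosphine, alongside the alkyne unit C3-C7. Arrows in the drawing mark atoms through which ligands lend electrons to the metal, and neighbouring carbons with arrows are held side-on as one unit. As drawn, C7-N6 forms while Au2-C7 breaks. The end form carries a new five-membered ring of C3, C7, N6 and two benzene carbons, with Au2 on C3 and a positive charge on N6. The whole holds a single positive charge, with no counterion.

The drawing leaves several matters open. How far along is the new bond at the saddle point, and how far has gold let go of C7? C7-N6 is 2.31 Å at the transition state and 1.50 Å in the second minimum. At the saddle point Au2-C7 measures 2.69 Å; it is 2.29 Å in the first minimum and 3.06 Å in the second minimum. Does gold settle on C3 alone as C7 departs? Au2-C3 is 2.32 Å in the first minimum, 2.11 Å in the transition state and 2.06 Å in the second minimum. The angle Au2-C3-C7 reads 103° at the saddle point, against 73° in the first minimum and 127° in the second minimum. What happens to the alkyne link itself? At the saddle point C3-C7 is 1.26 Å; it is 1.23 Å in the first minimum and 1.34 Å in the second minimum. Does the phosphine keep its place on gold? At the saddle point Au2-P4 stands at 2.30 Å; it is 2.29 Å in the first minimum and 2.32 Å in the second minimum. The angle P4-Au2-C3 is 177° at the transition state and 179° in the second minimum. And does H6 stay in touch with N1 of the five-membered ring? At the transition state the distance H6···N1 is 2.0 Å; it is 1.9 Å in the first minimum and 2.5 Å in the second minimum.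

The energies come next. OrbMol v2 imitates ωB97M-V/def2-TZVPD, and a small network trained at that level on like steps corrected the electronic energies. The electronic energies hold no zero-point energy. Values are gas-phase electronic energy, measured from the starting form, except where stated. The path crosses a saddle point 17.4 kcal/mol above the start in electronic energy. The barrier belongs to one initial conformer. Crossing it takes 17.6 kcal/mol as the free energy of activation at 298 K and one atmosphere (low modes treated after Grimme). Thermal terms were taken from the potential without the correction. Counted from the start, the final form is 10.0 kcal/mol lower in electronic energy. The free energy of the step at 298 K comes to -6.7 kcal/mol. The second minimum sits behind a barrier that comes to 27.4 kcal/mol in electronic energy for the way back.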